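We begin at the reactant end of the path, with both molecules still bonded as drawn. Let us put the whole step on the board: `FC(F)(F)[C:8]#[N+:2][O-:5].CO[C@@H](C)[CH:3]=[O:1]>>CO[C@@H](C)[C@H:3]1[O:5][N:2]=[C:8](C(F)(F)F)[O:1]1`.

On the left stands `FC(F)(F)[C:8]#[N+:2][O-:5]`. Its reacting chain reads C8, N2, O5: C8 carries the trifluoromethyl group and a triple bond to N2, N2 bears the formal plus charge, and O5 bears the formal minus charge. Beside it stands `CO[C@@H](C)[CH:3]=[O:1]`, an aldehyde. Here C3 carries one hydrogen and a double bond to O1, and its remaining bond goes to a stereocentre that holds a methoxy group and a methyl group.

Now we read across the arrow. Two bonds form, C8-O1 and O5-C3, and each of them joins one molecule to the other. The oxygen of each molecule ends up on the carbon of its partner. On the right, C3, O5, N2, C8 and O1 make up a five-membered ring. In that ring C3 stands between O1 and O5, C8 stands between O1 and N2, and N2 stays bonded to O5. C8-N2 is drawn there as a double bond, and O1-C3 drops to a single bond. The trifluoromethyl group stays on C8, and the stereocentre with the methoxy group stays on C3, which is now drawn as a stereocentre as well.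

The step drawn here, read from left to right, is a 1,3-dipolar cycloaddition of a nitrile oxide to a carbonyl group.

We fix our conventions on the board: barriers are counted from the complex of the two partners; unless something else is named they are given in electronic energy, in the gas phase, at B3LYP-D3(BJ)/def2-SVP. For the bonds, charges are IAO charges and bond orders are Wiberg bond orders in the IAO basis.

Our eyes go to the gap between C8 and O1 and the gap between O5 and C3, on the climb. At 24% of the stretch of the path in which the bonds change the electronic energy at B3LYP-D3(BJ)/def2-SVP in the gas phase is 16.6 kcal/mol above the complex of the two partners, with C8-O1 at 2.07 Å (bond order 0.17), O5-C3 at 2.38 Å (0.15).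

Where does the transition state lie? The transition state comes at 38% of the stretch of the path in which the bonds change.

How high does it stand? The climb comes out as an 18.7 kcal/mol barrier in electronic energy above the complex of the two partners at B3LYP-D3(BJ)/def2-SVP in the gas phase. Beside it stands an 18.6 kcal/mol barrier in electronic energy above the complex of the two partners at ωB97M-V/def2-TZVP//B3LYP-D3(BJ)/def2-SVP in the gas phase.

How far have the bond changes come at that point? Judged by how far the bond changes have come at the transition state, 30% on average (under 40% early, over 60% late), the transition state is early; the per cent of the stretch says where it lies on the way, which is another measure.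

The path has a single stage.

We turn again to C8 and O1, and to O5 and C3, on the other side of the transition state. At 98% of the stretch of the path in which the bonds change the electronic energy at B3LYP-D3(BJ)/def2-SVP in the gas phase is 22.6 kcal/mol below the complex of the two partners, with C8-O1 at 1.37 Å (bond order 1.02), O5-C3 at 1.57 Å (0.86).

The point at 98% of that stretch is not the path's end: its energy stands 6.4 kcal/mol above the minimum at the product end of the path. The calculation gives a reaction energy in electronic energy between the minima at the two ends of the path at B3LYP-D3(BJ)/def2-SVP in the gas phase that comes to -29.0 kcal/mol. This step's reaction energy is better taken from ωB97M-V/def2-TZVP, which on the same geometries gives -38.8 kcal/mol.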